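`c1(c[c:3]([C:2](=[O:4])[N:6]2[CH2:1][C@H](CC3CC3)NC(=O)[C@@H:5]2CC(C)C)no1)-c1ccc(F)cc1`

Both sides of the step share the same bonds: the six-membered lactam ring, the isobutyl group on C5, the cyclopropylmethyl group on the ring carbon next to C1, and the fluorophenyl isoxazole on C3 all keep their connections. You asked what turns in this molecule, and the drawing answers it: `c1(c[c:3]([C:2](=[O:4])[N:6]2[CH2:1][C@H](CC3CC3)NC(=O)[C@@H:5]2CC(C)C)no1)-c1ccc(F)cc1`

Look at C2-N6, which joins the carbonyl carbon to the ring nitrogen. The step is a turn around the bond from carbon to nitrogen in a tertiary amide. C2 carries O4 and the isoxazole through C3, while N6 carries C5 and C1 inside the ring. Both geometries and energies are those of a neural network potential named OrbMol v2.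

A forecaster saw the drawing, the type of step and a note on the start, and no number. It took C2-N6 for a tertiary amide bond with partial double-bond character, with N6 held inside the lactam ring, and judged that the electron-poor isoxazole on C3 competed little for the carbonyl and left the nitrogen lone pair donating, though an aryl-type acyl group twisted against a crowded nitrogen tended to trim the barrier a little. It reasoned that the lactam carbonyl on C5 weakened donation from N6, and that the gas phase removed any surroundings able to steady a polar ground state, which together pointed to a modest barrier. At the saddle it pictured the lone pair leaving conjugation and N6 pyramidalising, which stretched the axis almost to a single bond. For the two ends it noted that the start put the branched C5, its isobutyl group held axial, beside the small O4 with the methylene C1 facing the isoxazole, while the end pushed C5 toward the heteroaryl ring, a more crowded arrangement. Some relief seemed likely from O4 and the lactam carbonyl, which sat nearer each other in the start, and that kept the penalty small. It committed to the end lying slightly above the start.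

Now for what the calculation found, walking along the turn. C5 and C1 trade places: C5 is on the side of O4 in the starting form, C1 in the final form. The torsion O4-C2-N6-C1 runs from about 180° in the starting form to 70° at the top of the barrier and to about 0° in the final form. The torsion O4-C2-N6-C5 is about 5° in the starting form, -62° at the top of the barrier and about 170° in the final form. At the top of the barrier both groups on N6 lean toward O4, one on each face of the carbonyl plane.

Next, check the axis itself. At the top of the barrier C2-N6 comes to 1.43 Å; it is 1.35 Å in the starting form and 1.36 Å in the final form. The guess for the axis at the saddle point, 1.45 Å, came out 0.02 Å too long. The angle sum at N6 goes from 360° in the starting form to about 340° at the top of the barrier and to 359° in the final form. Two neighbouring bonds are worth a glance. C2-O4 moves from 1.22 Å through 1.20 Å at the top of the barrier to 1.22 Å. C2-C3 passes from 1.50 Å in the starting form to 1.49 Å at the top of the barrier and to 1.50 Å in the final form. The group joined through C2-C3 turns as well.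

Energy comes next. Barriers start from the first minimum, as gas-phase electronic energy, where nothing else is named. The calculation finds a barrier of 19.3 kcal/mol in electronic energy and a free energy barrier of 19.5 kcal/mol at 298 K and one atmosphere (Grimme's treatment of low modes). The path was followed from one initial conformer. On the barrier in electronic energy the forecaster said 14.5 kcal/mol, which is 4.8 kcal/mol too low. Just one of the two ways over the top was calculated.

Now compare the two ends. The end lies 1.0 kcal/mol below the start in electronic energy. In free energy at 298 K, the end minus the start is -0.4 kcal/mol. The guess for end minus start in electronic energy, 0.8 kcal/mol, lay 1.8 kcal/mol too high. The same summit also gives a barrier of 20.3 kcal/mol in electronic energy for the way back. OrbMol v2 aims to copy ωB97M-V/def2-TZVPD.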